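`O=C(CC[C:5](c1cccs1)=[O:4])c1cccs1.[IrH+:3]<-1<-2<-3<-4<-5([N:7](S(=O)(=O)c6ccc(cc6)C)CC[NH2:1]1)<-[cH-]1[cH]2[cH]3[cH]5[cH]41`

The thienyl rings, the tosyl group on N7, the ethane bridge from N7 to N1 and the ring ligand on Ir3 stay in place on both sides of this step, and the carbonyl at the far end of the chain stays a carbonyl. You asked: how high is the barrier when this diketone meets the iridium hydride? Here is the step, diketone and iridium hydride complex together.

`O=C(CC[C:5](c1cccs1)=[O:4])c1cccs1.[IrH+:3]<-1<-2<-3<-4<-5([N:7](S(=O)(=O)c6ccc(cc6)C)CC[NH2:1]1)<-[cH-]1[cH]2[cH]3[cH]5[cH]41>>O=C(CC[C@@H:5](c1cccs1)[OH:4])c1cccs1.[Ir+:3]<-1<-2<-3<-45(<-[cH]6[cH]4[cH-]1[cH]2[cH]36)[N:7](S(=O)(=O)c1ccc(cc1)C)CC[NH:1]5`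

Both geometries and energies are those of the neural network potential OrbMol v2. An arrow in the drawing shows a ligand atom that lends electrons to the metal, and neighbouring carbons with arrows are held side-on as one unit. In the starting complex Ir3 holds cyclopentadienyl and a tosylated ethylenediamine. Beside those, the drawing puts H3 on Ir3 and H1 on N1, while N7 carries the sulfonyl group with its tolyl ring. The charges drawn on the metal and on its ring cancel, and the complex is neutral. The two molecules make up one complex at the start and at the end. In the diketone, C5 carries O4 and a thienyl ring, and a chain of methylene groups links C5 to the far carbonyl. What happens here is the reduction of a carbonyl group by an iridium hydride and the amine bound beside it. By the drawing, C5-H3 and O4-H1 form, and Ir3-H3 and N1-H1 break. This is one step of the cycle, from a complex taken as formed. In the arrangement computed, the aromatic ring on C5 points away from the ring ligand of Ir3.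

The forecaster saw the structures, the type of step, the method and a remark on the start, but no number. The forecaster pictured a concerted delivery in which the hydride led and the proton followed with little separate barrier, the ketone staying off iridium throughout. It judged the developing alkoxide oxygen strongly basic, and it reasoned that the metal and the sulfonyl group acidified the proton on nitrogen. A hydrogen bond from N1-H1 to O4 seemed likely to exist already at the start, which pointed to a modest climb from a pre-organised complex. The forecaster reasoned that several effects pushed the barrier up: iridium held hydride more tightly than its lighter congeners, the thienyl ring donated into the carbonyl and dulled C5, the bare ring ligand gave the metal less electron density than a permethylated one, and the rings gained no stabilising contact. The amido product seemed to win back part of the cost through nitrogen donation to iridium, though the forecaster mistakenly thought that the sulfonyl group competed for that lone pair, which is on N1, not on the sulfonylated N7. It judged the loss of a metal-hydride bond and a carbonyl pi bond only roughly repaid in the gas phase, and it expected a mildly uphill step. It reasoned that an uphill step implied a somewhat late saddle point.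

Start with the hydrogen leaving the metal. In the reactant form Ir3-H3 is 1.59 Å, at the transition state 2.04 Å. The guess of 1.72 Å for Ir3-H3 at the saddle point lay 0.32 Å too short. At the saddle point C5-H3 is 1.19 Å, in the product form 1.10 Å. For C5-H3 in the transition structure the guess was 1.50 Å, 0.31 Å too long. At the transition state the hydride lies nearer to carbon than to the metal but still bridges both, and the proton is on the move. At the saddle point the angle Ir3-H3-C5 comes to 152°. Now follow the other hydrogen. In the reactant form N1-H1 is 1.02 Å, at the saddle point 1.13 Å. In the product form O4-H1 measures 0.99 Å. The saddle-point length of O4-H1 is left out, as the method fixes it less well. Turn next to the carbonyl. In the reactant form O4-C5 is 1.22 Å, at the saddle point 1.34 Å, in the product form 1.41 Å. The ligand nitrogens finish the picture. Ir3-N1 is 2.14 Å in the reactant form, 2.08 Å at the transition state and 1.97 Å in the product form. Ir3-N7 reads 2.03 Å at the saddle, against 2.10 Å in the reactant form and 1.98 Å in the product form.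

OrbMol v2 approximates ωB97M-V/def2-TZVPD; a small network taught at this level on similar steps corrected its electronic energies. Now for the answer to your question. Barriers count from the starting form, in gas-phase electronic energy. The step has to cross a 20.7 kcal/mol barrier. The barrier starts from one arrangement and conformer of the partners, and a lower one is not ruled out. The guess for the barrier, 12.0 kcal/mol, came out 8.7 kcal/mol too low. Counted from the start, the final form is 5.8 kcal/mol higher. For end minus start the forecast was 5.0 kcal/mol, 0.8 kcal/mol too low. Electronic energies include no zero-point energy, and a hydrogen moves in this step.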